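How far apart do this step's barriers lie in two kinds of calculation, and what do I allow for on a next step of its kind?

Take the drawing, `C[CH2:3][CH:2](C)[NH:1][NH:4]N>>C[CH-:2]/[NH+:1]=[N:4]\N.C[CH3:3]`: C2 carries a methyl group, one hydrogen and the ethyl group whose methylene end is C3, and N1 next to it carries one hydrogen. The bonds that change in this step: a carbon-hydrogen bond forms, a carbon-carbon bond breaks, a hydrogen-nitrogen bond breaks and a nitrogen-nitrogen single bond becomes a double bond; the members of its class, steps that start from one molecule, drawn from a public data set and recomputed here, share this pattern. In the steps of one class the same bonds change and the same ones share an atom; the members have at most 10 non-hydrogen atoms.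

The reactant `C[CH2:3][CH:2](C)[NH:1][NH:4]N` is one open molecule: a carbon chain joined through C2 to a chain of three nitrogen atoms, N1, N4 and a terminal amino nitrogen. N4, the middle nitrogen, carries H4 and that amino group. One molecule gives two. The C2-C3 bond breaks, the N4-H4 bond breaks, and H4 forms the new bond C3-H4. At the saddle point the reacting atoms C3, C2, N1, N4 and H4 form a ring of five atoms. The smaller product `C[CH3:3]` is ethane, with the former H4 on C3. In `C[CH-:2]/[NH+:1]=[N:4]\N` the new feature is the double bond N1-N4: N1 bears its hydrogen and a formal positive charge, N4 bears the amino group and no hydrogen, and C2 bears a methyl group, a hydrogen and a formal negative charge.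

Counted from the minimum at the reactant end of the path: electronic energies, gas phase, geometries from B3LYP-D3(BJ)/def2-SVP throughout. From B3LYP-D3(BJ)/def2-SVP to ωB97M-V/def2-TZVP this step's barrier goes from 62.8 kcal/mol to 69.6 kcal/mol: by +6.8 kcal/mol. That move has a median of +7.3 kcal/mol in its class (57 steps computed alike) and runs from +5.9 kcal/mol to +8.8 kcal/mol in eight of ten: this step lies inside that span. Take the barrier at B3LYP-D3(BJ)/def2-SVP of a next step computed alike and add the median of its class; the barrier at ωB97M-V/def2-TZVP should lie within 1.5 kcal/mol of that: in the class itself that held for eight of ten or more of the steps. This step's own barriers, 62.8 kcal/mol at B3LYP-D3(BJ)/def2-SVP and 69.6 kcal/mol at ωB97M-V/def2-TZVP, differ by 6.8 kcal/mol; adding the median gives 70.1 kcal/mol and leaves 0.5 kcal/mol: within the allowance. This step is one of the 57 steps counted.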